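Looking at `[CH2:4]=[N:5][NH:2][C:9](O)=[C:6](C)C` next to `C[C:6]1(C)[CH2:4][N:5]=[NH+:2][C-:9]1O`, the forecaster thought of a chain folding back on itself. As drawn, the reactant has a carbon-carbon double bond between C6 and C9. C6 carries two methyl groups and C9 carries a hydroxyl group. C9 is joined to N2, which bears a hydrogen, N2 is joined to N5, and N5 is doubly bonded to the methylene carbon C4. With labels the step is `C[C:6](C)=[C:9](O)[NH:2][N:5]=[CH2:4]>>C[C:6]1(C)[CH2:4][N:5]=[NH+:2][C-:9]1O`. The one bond that is new in the drawing is C6-C4, which forms and closes a ring of five atoms: C6, C9, N2, N5 and C4. In the drawn product N2 has a formal positive charge and C9 a formal negative one, and C6 has become a quaternary carbon.

Now the forecaster's chain of thought, kept short. The forecaster reasoned that a ring with separated charges should lie above the open neutral chain when no surroundings screen those charges. It thought that the hydroxyl group on C9 would give the negative carbon only weak support. From an energy-costly product the forecaster inferred that the transition state should look like that product, that is, come late on the path. A late saddle point was expected to have the new carbon-carbon bond largely made yet still longer than a finished single bond, and the distance was guessed on that reasoning. For the barrier, the forecaster argued that building up the charges would cost energy, and that turning C6 into a pyramidal centre against its two methyl groups would cost energy too. It concluded that the climb should be above what ring closures to neutral products ask for.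

Next, what the calculation gives. Note to self on terms: by bond order is meant the Wiberg bond order in the IAO basis, by charge the IAO charge. The saddle point has C6-C4 measuring 2.19 Å at the transition state, and the finished ring has C6-C4 measuring 1.56 Å at the product end of the path. The bond order view of the same contact is C6-C4 with a bond order of 0.48 at the transition state, and C6-C4 has made 49% of its change in bond order. Around the ring the calculation gives C9-C6 with a bond order of 1.25, N2-C9 with a bond order of 1.32 and C4-N5 with a bond order of 1.44. On the course of the path, along the path the bonds change in one stage. The two carbons that join can be followed by their charges. At the start the calculation gives C6 with a charge of -0.08 e at the reactant end of the path and C4 with a charge of -0.20 e. At the saddle point it gives C6 with a charge of -0.09 e at the transition state and C4 with a charge of -0.17 e.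

Convention for the energies: unless something else is named, an energy here is an electronic energy at B3LYP-D3(BJ)/def2-SVP in the gas phase, and a barrier is counted from the minimum at the reactant end of the path. For the climb the calculation gives a 37.7 kcal/mol barrier in electronic energy above the minimum at the reactant end of the path at B3LYP-D3(BJ)/def2-SVP in the gas phase. For the whole step it gives a reaction energy of 12.1 kcal/mol in electronic energy between the minima at the two ends of the path at B3LYP-D3(BJ)/def2-SVP in the gas phase.

The verdicts, item by item. On the length of the new bond: the blind forecast of 2.15 Å for C6-C4 at the transition state came out 0.04 Å too short, which counts as a hit. On the place of the saddle point along the path: the blind forecast that the transition state would be late does not hold: the saddle point is central. On the barrier: the blind forecast of 32.0 kcal/mol for the barrier in electronic energy above the minimum at the reactant end of the path at B3LYP-D3(BJ)/def2-SVP in the gas phase came out 5.7 kcal/mol too low.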